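Notes to self: start at the reactant end of the path, where every bond is still as drawn: `Cc1ccc([C:9]2=[CH:8][CH2:7][C:6](=O)[O:5][C@@H:3]2C)cc1>>Cc1ccc(/[C:9]([CH:8]=[CH2:7])=[CH:3]\C)cc1.O=[C:6]=[O:5]`.

The step drawn here, read from left to right, is a retro-hetero-Diels-Alder loss of carbon dioxide from a 3,6-dihydro-2-pyranone to a diene.

The reactant `Cc1ccc([C:9]2=[CH:8][CH2:7][C:6](=O)[O:5][C@@H:3]2C)cc1` is one six-membered ring with a benzene ring attached to it. Going round the six-membered ring: C9 is double-bonded to C8, C8 is bonded to the methylene carbon C7, C7 to the carbonyl carbon C6, C6 to the ring oxygen O5, O5 to C3, and C3 is bonded back to C9. C6 also bears an exocyclic carbonyl oxygen, which has no label.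

Now the groups at the reacting atoms. C3 carries a methyl group and one hydrogen, and it is a stereocentre. C9 carries the benzene ring, which has a methyl group para to C9, and C9 has no hydrogen. C8 has one hydrogen, C7 has two, and C6 has none.

Two bonds break: C7-C6 and C3-O5. Both are single bonds of the ring. Cutting them splits the ring into two fragments: a chain of four carbons, C7, C8, C9 and C3, and a unit of C6 and O5 with the exocyclic oxygen. Nothing joins two atoms that were unbonded in the reactant. The other changes are changes of order. C7-C8 rises to a double bond. C9-C3 rises to a double bond. O5-C6 rises to a double bond. C8-C9 drops to a single bond. No hydrogen moves: C7 has two in the diene as well, and C8 and C3 have one each.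

The chain of four carbons is the diene `[CH2:7]=[CH:8]/[C:9](=[CH:3]/C)c1ccc(C)cc1`. Its C9 bears the benzene ring and a vinyl group made of C8 and C7, and its C3 bears the methyl group. C3 is a stereocentre in the reactant and a doubly bonded carbon in the diene, and the double bond between C9 and C3 is drawn with a defined geometry. The other fragment is carbon dioxide `O=[C:6]=[O:5]`, in which C6 has two double bonds, one to O5 and one to the unlabelled oxygen.

At B3LYP-D3(BJ)/def2-SVP in the gas phase: electronic energies, counted from the minimum at the reactant end of the path; a bond's progress is the share made of its change in Wiberg bond order between the path's two ends.

This step's barrier is 35.2 kcal/mol and its reaction energy -0.4 kcal/mol.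

At the saddle point C7-C6 measures 1.75 Å (bond order 0.64) and C3-O5 measures 2.21 Å (bond order 0.26).

The 409 steps of its class, computed alike, have a median of 53% for how far the two breaking bonds have come at the saddle point, and eight of ten lie between 50% and 56%; here it is 53% on the mean: this step lies inside that span.

Cut in two at their median reaction energy, -0.4 kcal/mol, these steps stand so: the half with the lower reaction energies has its saddle points at a median of 53%, the other half at 54%: within a point of each other: in this class the two halves do not part; this step is of the half with the lower reaction energies.

Beside two other classes computed alike, from the most downhill on, each with its median reaction energy and the median of how far the bonds have come at its saddle points: 223 steps of the kind a 1,3-dipolar cycloaddition of a nitrone to an alkyne: -43.3 kcal/mol, 31%; 2,117 steps of the kind a Claisen-type [3,3]-sigmatropic rearrangement of an allyl vinyl or allyl aryl ether, sulfide or amine: -16.3 kcal/mol, 44%; this step's own class, 409 steps: -0.4 kcal/mol, 53%.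

In 0 of every 100 steps of this step's class the bond that stands in C7-C6's place is further along at the saddle point than the one in C3-O5's, in 100 the other way round; in 0 the two are level or no call can be made; in this step C3-O5 is the further along.

Eight of ten or more of the steps of this step's class keep within 3 points of its median; allow for as much on a next step of the class.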